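`C[C:6](C)(c1ccc(F)cc1)[c:9]1[n:5][o:8][c:3](=O)[o:2]1>>C[C:6](C)(c1ccc(F)cc1)[N:5]=[C:9]=[O:2].O=[C:3]=[O:8]`

`COc1ccccc1[C:6](C)(C)[c:9]1[n:5][o:8][c:3](=O)[o:2]1>>COc1ccccc1[C:6](C)(C)[N:5]=[C:9]=[O:2].O=[C:3]=[O:8]`

Taken from left to right as drawn, the one reaction is a loss of carbon dioxide from a dioxazolone to an isocyanate (the Lossen type) and so is the other.

The 4-fluorophenyl member and the 2-methoxyphenyl member have the same reacting core. On the left-hand side of each stands one molecule, built on a five-membered ring of two carbons, two oxygens and one nitrogen. The ring runs C9, N5, O8, C3, O2 and closes back on C9; C3 carries a carbonyl oxygen outside the ring, and C9 carries C6, a quaternary carbon with two methyl groups and an aryl group. The right-hand side of each holds two molecules: an isocyanate with the chain C6, N5, C9, O2, and carbon dioxide, made of C3, O8 and the carbonyl oxygen. The C6-N5 bond is new on the right-hand side. Three bonds of the left-hand side are gone: C6-C9, N5-O8 and C3-O2. Of these, N5-O8 and C3-O2 lie in the ring, and the ring atoms end up in two separate molecules. C9-O2 rises to a double bond, and O8-C3 rises to a double bond. The one group that is changed is the aryl group: a 4-fluorophenyl group in the 4-fluorophenyl member, a 2-methoxyphenyl group in the 2-methoxyphenyl member. On both sides of each reaction it sits directly on C6, one of the atoms whose bonds change. The fluorine stands para to the ring carbon bonded to C6, the methoxy group ortho to that carbon.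

Right-hand side less left-hand side, taken between the separate, relaxed molecules of the two sides: that is either member's reaction energy; the four numbers rest on the structures optimised in the gas phase; the reaction energies compared are electronic ones, from the single level B3LYP-D3(BJ)/def2-SVP; a difference of 1.0 kcal/mol or less is too close to call; above that, the lower reaction energy is the more negative or less positive one. Taken in the gas phase, the reaction energy is -41.7 kcal/mol in the 4-fluorophenyl member's case and -40.4 kcal/mol in the 2-methoxyphenyl member's: a difference of 1.3 kcal/mol, and the 4-fluorophenyl member lies lower. In a conductor-like polarizable continuum model of acetonitrile, -40.6 kcal/mol is computed as the reaction energy of the 4-fluorophenyl member, -38.8 kcal/mol as that of the 2-methoxyphenyl member; the two differ by 1.8 kcal/mol, with the 4-fluorophenyl member the lower. The 2-methoxyphenyl member's reaction energy less the 4-fluorophenyl member's equals the energy of an exchange on paper, in which the 2-methoxyphenyl member's reaction runs forwards and the 4-fluorophenyl member's backwards. Between the gas phase and the conductor-like model of acetonitrile the shifts in reaction energy are +1.1 kcal/mol for the 4-fluorophenyl member, +1.6 kcal/mol for the 2-methoxyphenyl member: the difference goes from +1.3 kcal/mol to +1.8 kcal/mol, a change of 0.5 kcal/mol. Within the class (269 counted pairs from 190 reactions), this change of medium shifts a reaction energy by 1.1 kcal/mol and the difference within a pair by 0.2 kcal/mol, median sizes; in eight pairs out of ten the difference changes by at most 0.5 kcal/mol; a lower member is named in the gas phase in 104 pairs; in the conductor-like model of acetonitrile that member stays lower in 96, gives way in none, and the call is too close in 8; this pair is part of that count. Given a further pair from this class, take the difference in the conductor-like model of acetonitrile to be its value in the gas phase: within 0.5 kcal/mol of that value eight times out of ten; of the 104 ranked pairs the ranking survives in 96; for a single reaction energy the median shift is 1.1 kcal/mol, two times the difference's 0.2 kcal/mol or more; whether the continuum model is right in itself, these counts do not say. In this pair the difference changes by 0.5 kcal/mol, within the rule's 0.5 kcal/mol; the 4-fluorophenyl member stays the lower member, in the gas phase and in the conductor-like model of acetonitrile.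

How often such an estimate holds was counted on some computed cases of the class; for further cases it may hold less often.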